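Start at the reactant end of the path, where the two molecules have no bond between them and every bond stands as drawn. Here is the job, with the reacting atoms labelled: `[N-:6]=[N+:2]=[O:5].C[C:9]#[C:4]C(F)F>>C[c:9]1[n:6][n:2][o:5][c:4]1C(F)F`. The step drawn here, read from left to right, is a 1,3-dipolar cycloaddition of nitrous oxide to an alkyne.

Take the left side atom by atom. Nitrous oxide is a chain of three atoms, with N6 at one end, N2 in the middle and O5 at the other end; N2 carries a formal plus charge and N6 a formal minus charge. The alkyne has a methyl group on C9 and a difluoromethyl group on C4. The two alkyne carbons bear different groups, so the chain can meet them two ways round, and the drawing picks one: O5-C4 forms and N6-C9 forms. Nothing leaves and no hydrogen moves, so every atom on the left turns up on the right. The right side is a five-membered ring, joined from C9 to N6, N6 to N2, N2 to O5, O5 to C4 and C4 back to C9, with the methyl group still on C9 and the difluoromethyl group still on C4. C4-C9, O5-N2 and N2-N6 are drawn as multiple bonds on the left and as ring bonds on the right.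

For the numbers that follow, the level is B3LYP-D3(BJ)/def2-SVP in the gas phase, the energies are given in electronic energy and a barrier is counted from the complex of the two partners, unless something else is named. For the bonds, charges are IAO charges and bond orders are Wiberg bond orders in the IAO basis.

A chemist who wants to make this ring needs to know the height of the climb and its place on the path. Where on the path does the transition state lie? 34% of the stretch of the path in which the bonds change lies before the transition state. Look there at the pairs O5 and C4, and N6 and C9. The point at 34% of the stretch of the path in which the bonds change has an electronic energy at B3LYP-D3(BJ)/def2-SVP in the gas phase of 28.5 kcal/mol above the complex of the two partners, with 2.11 Å for O5-C4 (bond order 0.28), 2.04 Å for N6-C9 (0.37). How far have the two new bonds come at the transition state? The two forming bonds have made 27% of their change in bond order at the transition state, on average: by that measure (under 40% early, over 60% late) it is early; where it lies on the way, in per cent of the stretch, is another measure. How high is the climb? The climb comes out as a 28.5 kcal/mol barrier above the complex of the two partners, in electronic energy at B3LYP-D3(BJ)/def2-SVP in the gas phase. Beside it stands a 32.1 kcal/mol barrier above the complex of the two partners, in electronic energy at ωB97M-V/def2-TZVP//B3LYP-D3(BJ)/def2-SVP in the gas phase. Along the path the bonds change in one stage.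

Now turn to the ring atoms again, O5 and C4, N6 and C9, on the other side of the transition state. The point at 98% of the stretch of the path in which the bonds change has an electronic energy at B3LYP-D3(BJ)/def2-SVP in the gas phase of 26.3 kcal/mol below the complex of the two partners, with 1.43 Å for O5-C4 (bond order 1.05), 1.42 Å for N6-C9 (1.17). From the point at 98% of that stretch the energy has 12.5 kcal/mol yet to fall to the minimum at the product end of the path. The calculation gives a -38.8 kcal/mol reaction energy between the minima at the two ends of the path, in electronic energy at B3LYP-D3(BJ)/def2-SVP in the gas phase.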